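The question is how high the barrier of the step `COC[N:4]=[N+:2]=[N-:7].C[C:3](C=O)=[CH2:6]>>COC[N:4]1[N:2]=[N:7][CH2:6][C@:3]1(C)C=O` stands and what its transition state looks like. The forecaster could see the two structures, the bonds that change, the level and the medium, and it could see no number of the calculation.

The step drawn here, read from left to right, is a 1,3-dipolar cycloaddition of an azide to an alkene. Partner A is `COC[N:4]=[N+:2]=[N-:7]`, which bears N2, N4 and N7, and partner B is `[CH2:6]=[C:3](C)C=O`, which bears C3 and C6.

Read from the drawing, partner A is a chain that ends in three nitrogens: N4 carries the methoxymethyl group, N2 stands in the middle with its formal positive charge, and N7 is the terminal nitrogen with its formal negative charge. Partner B has a carbon-carbon double bond: C3 carries a methyl group and the formyl group, and C6 is the methylene end. Two bonds form, N4-C3 and N7-C6, and a ring of five atoms closes, with N4, N2, N7, C6 and C3 as its members. C3-C6 and N4-N2 each drop to a single bond, and the product keeps a double bond between N2 and N7. In the product C3 is bonded to N4, C6, the methyl carbon and the formyl carbon.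

The forecaster reasoned that the aldehyde group would draw density away from C6 through conjugation, and it expected N7 to attack that carbon with a short contact. The forecaster argued that the methyl and formyl groups on C3 and the methoxymethyl group on N4 would hold back the bond between those two atoms, and it expected N4-C3 to stay long at the transition state. The forecaster assumed that the azide would have to bend and the alkene would have to twist, and it expected both distortions to cost energy. It thought that conjugation with the aldehyde would lower the alkene frontier orbital and help. It also expected the substituted C3 and the loss of conjugation to cost something. The forecaster judged that these terms would balance into one estimate for the barrier above the complex. The forecaster pictured the forming bonds as partly made and the pi bonds as partly broken, and it expected a transition state central between reactant and product.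

Now to the computed structures. The optimised saddle point has N7-C6 measuring 2.02 Å at the transition state. The forecast of 2.10 Å for N7-C6 turned out 0.08 Å too long, which counts as a hit. The other new bond in that structure shows N4-C3 measuring 2.17 Å. The forecast of 2.40 Å for N4-C3 turned out 0.23 Å too long. The product minimum has N4-C3 measuring 1.48 Å at the product end of the path and N7-C6 measuring 1.48 Å.

The charges are IAO charges and the bond orders are of Wiberg's kind, in the IAO basis, at B3LYP-D3(BJ)/def2-SVP. Read that way, the saddle point carries an N4-C3 bond order of 0.28 at the transition state and an N7-C6 bond order of 0.44. Inside the two partners the same structure has an N4-N2 bond order of 1.44, a C3-C6 bond order of 1.44 and an N2-N7 bond order of 2.04. N4-C3 has made 30% of its change in bond order, and N7-C6 has made 44% of its change in bond order. On average the two forming bonds stand at 37% of their change in bond order. On the position of the saddle point along the path, the blind forecast that the transition state would be central does not hold: this is an early transition state. The path has a single stage.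

Turning to the frontier orbitals of the two partners, the gap from the HOMO of partner B to the LUMO of partner A at B3LYP-D3(BJ)/def2-SVP, 6.3 eV, is larger than the gap from the HOMO of partner A to the LUMO of partner B at B3LYP-D3(BJ)/def2-SVP, 5.6 eV.

Now the energy. Unless something else is named, an energy here is an electronic energy at ωB97M-V/def2-TZVP on geometries from B3LYP-D3(BJ)/def2-SVP in the gas phase and a barrier is counted from the complex of the two partners. The step as a whole carries a -18.8 kcal/mol reaction energy between the minima at the two ends of the path, in electronic energy at ωB97M-V/def2-TZVP//B3LYP-D3(BJ)/def2-SVP in the gas phase. As to the height of the saddle point, one set of structures, the saddle point and the minima on both sides as optimised at B3LYP-D3(BJ)/def2-SVP, gives a barrier in electronic energy above the complex of the two partners in the gas phase of 19.1 kcal/mol at B3LYP-D3(BJ)/def2-SVP, 21.5 kcal/mol at B3LYP/6-31G(d), 23.6 kcal/mol at M06-2X/6-311+G(d,p), 26.0 kcal/mol at M06-2X/def2-TZVP and 23.9 kcal/mol at ωB97M-V/def2-TZVP. The blind forecast of 21.0 kcal/mol for the barrier in electronic energy above the complex of the two partners at ωB97M-V/def2-TZVP//B3LYP-D3(BJ)/def2-SVP in the gas phase turned out 2.9 kcal/mol too low.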